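Which bonds really change when this ring loses carbon dioxide?

Read the groups off the drawing, `O=[C:2]1[CH2:7]/[C:3](=C\OC(F)(F)F)[O:1]1>>O=[C:2]=[O:1].FC(F)(F)OC=[C:3]=[CH2:7]`: C2 carries a carbonyl oxygen, C7 carries two hydrogens, and C3 carries an exocyclic double bond to a carbon that bears a trifluoromethoxy group. As drawn, from left to right, this step is a loss of carbon dioxide from a 4-alkylidene beta-lactone to an allene.

Take the reactant, `O=[C:2]1[CH2:7]/[C:3](=C\OC(F)(F)F)[O:1]1`, on its own. It has one ring of four atoms: three carbons and one oxygen. Within that ring, C7 is the methylene between C2 and C3, and O1 links the same two carbons on the other side. Neither C2 nor C3 holds a hydrogen.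

The product side has two separate molecules. One is carbon dioxide, `O=[C:2]=[O:1]`, with C2 as its central carbon, joined to O1 and to the other oxygen. The other is the allene, `FC(F)(F)OC=[C:3]=[CH2:7]`, with C3 as its central carbon, between the methylene end C7 and the carbon with the trifluoromethoxy group.

Two bonds of the ring are gone: C7-C2 breaks and O1-C3 breaks. C2-O1 rises to a double bond, and C7-C3 rises to a double bond. As drawn, no pair of atoms becomes bonded that was unbonded in the reactant.

All energies are electronic energies in the gas phase; one set of geometries, optimised at B3LYP-D3(BJ)/def2-SVP, serves both levels; each reaction energy is taken between the separate, relaxed molecules of the two sides. The reaction energy of this step is 0.6 kcal/mol at B3LYP-D3(BJ)/def2-SVP, -5.3 kcal/mol at B3LYP-D3(BJ)/def2-TZVP, a shift of -5.9 kcal/mol; the two levels give the reaction energy opposite signs. Among the 60 steps counted for this class, the shift has a median of -6.2 kcal/mol, eight of ten from -7.3 kcal/mol to -5.8 kcal/mol; among those counted, this step lies inside that span. For a further step of this class, its reaction energy at B3LYP-D3(BJ)/def2-SVP less 6.2 kcal/mol stands for the one at B3LYP-D3(BJ)/def2-TZVP; 1.1 kcal/mol is the margin (how far that span reaches from its median); what the margin covers is the shift's spread among the counted steps, not the error of either level. On this step: 0.6 kcal/mol less 6.2 kcal/mol gives -5.6 kcal/mol, against -5.3 kcal/mol at B3LYP-D3(BJ)/def2-TZVP, 0.3 kcal/mol away, inside the margin.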